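`C[c:6]1[n:2]o[c:5](N)[cH:3]1`

One bond has to be made here: C5-N2 forms, and nothing in the drawn structures is marked as breaking. The starting material is `C[c:6]1[n:2]o[c:5](N)[cH:3]1`, a five-membered ring that holds an oxygen next to N2, with a methyl group on C6 and an amino group on C5. C3 is the ring carbon that carries a hydrogen and stands between C6 and C5. The product is `C[C:6]1=[CH:3][C:5]2(N)O[N:2]12`. In it N2 is joined to C5 across the old ring, so the oxygen, N2 and C5 now make up a three-membered ring, and N2, C6, C3 and C5 make up a four-membered ring that shares the new bond with it.

The other changes are read off the same drawings. C5-C3 drops to a single bond. C6-C3 rises to a double bond. C6-N2 drops to a single bond. C5 ends up with four single bonds: to the oxygen, to the amino nitrogen, to C3 and to N2.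

As a bench chemist I want one figure from this, the height of the climb from the starting ring to the saddle point. How high is it? And how does that figure differ when the energy is evaluated at another level on the same set of optimised structures? The saddle point and the minima on both sides were optimised at B3LYP-D3(BJ)/def2-SVP, and every other level is a single point on those structures.

A word on conventions comes before any value: energies are given in electronic energy at B3LYP-D3(BJ)/def2-SVP in the gas phase, unless something else is named, and a barrier is counted from the minimum at the reactant end of the path.

The shifts come ahead of the barriers themselves. What does the dispersion term do to the climb? The computed answer is that at B3LYP-D3(BJ)/def2-SVP, in electronic energy, the D3(BJ) dispersion term moves the barrier, counted from the minimum at the reactant end of the path, by 0.4 kcal/mol, which counts as about the same.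

Next comes the change to a different level with a different basis set. In the calculation, in electronic energy in the gas phase, the change from B3LYP-D3(BJ)/def2-SVP to M06-2X/def2-TZVP//B3LYP-D3(BJ)/def2-SVP lowers the barrier, counted from the minimum at the reactant end of the path, by 2.3 kcal/mol.

The remaining level is treated in the same way. Here in electronic energy in the gas phase, the change from B3LYP-D3(BJ)/def2-SVP to ωB97M-V/def2-TZVP//B3LYP-D3(BJ)/def2-SVP lowers the barrier, counted from the minimum at the reactant end of the path, by 3.6 kcal/mol.

With the shifts told, the barriers can be set side by side for this one saddle point: with the saddle point and the minima on both sides kept as optimised at B3LYP-D3(BJ)/def2-SVP, the barrier in electronic energy above the minimum at the reactant end of the path in the gas phase comes to 80.4 kcal/mol at B3LYP-D3(BJ)/def2-SVP, 80.0 kcal/mol at B3LYP/def2-SVP, 78.0 kcal/mol at M06-2X/def2-TZVP and 76.8 kcal/mol at ωB97M-V/def2-TZVP.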